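Notes for later, on this sulfur alkylation. The forecaster could see the structures, the bonds that change, the level, the medium and what was asked. It could see no number from the calculation, so everything in its reasoning had to come from the drawing.

The drawing is `COC(=O)CC[S:1]C.C=CC[CH2:8][Cl:7]>>C=CC[CH2:8][S@@+:1](C)CCC(=O)OC.[Cl-:7]`.

As drawn, from left to right, this step is a bimolecular alkylation of a sulfide by an alkyl halide to a sulfonium salt.

Partner A is `COC(=O)CC[S:1]C`, which bears S1, and partner B is `C=CC[CH2:8][Cl:7]`, which bears Cl7 and C8.

Reading the structures: S1 carries a methyl group and a two-carbon chain that ends in the ester group. C8 carries Cl7, and one methylene group stands between C8 and the carbon-carbon double bond. S1-C8 forms and C8-Cl7 breaks. Both partners are neutral as drawn, and the product side has a positively charged sulfur and a chloride anion.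

Now the forecast, kept to what led to its commitments. The forecaster reasoned that the ester group should dull the sulfur only slightly through the saturated chain. It expected S1 to behave like the sulfur of an ordinary dialkyl sulfide. The forecaster judged C8 to be an unactivated primary carbon. It reasoned that the double bond would give C8 no direct conjugative help because the methylene group separates them. The forecaster inferred the height of the barrier from a neutral nucleophile meeting a moderate leaving group at a primary carbon.

For the saddle point, the forecaster assumed that charge would appear along the path from two neutral partners. The forecaster argued that C8-Cl7 would have to stretch appreciably for the medium to stabilise the developing chloride. It thought S1-C8 would still be long because sulfur is a large, soft atom. The forecaster concluded that the transition state would be central.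

Next, the calculation, starting with the shape of the path. The path has a single stage. The saddle point on it has a single imaginary frequency of 368i cm-1.

Take the new bond. The optimised structures have S1-C8 measuring 1.83 Å at the product end of the path and S1-C8 measuring 2.54 Å at the transition state.

The forecast of 2.42 Å for S1-C8 came out 0.12 Å too short, which counts as a hit.

On to the breaking bond, where the calculation has C8-Cl7 measuring 1.84 Å at the reactant end of the path and C8-Cl7 measuring 2.43 Å at the transition state.

The forecast of 2.32 Å for C8-Cl7 came out 0.11 Å too short, which counts as a hit.

Now for the electronic side of the same structure. Charges are IAO charges and bond orders are Wiberg bond orders in the IAO basis, at B3LYP-D3(BJ)/ma-def2-SVP (with p functions on hydrogen). The saddle point shows S1-C8 with a bond order of 0.36 at the transition state and C8-Cl7 with a bond order of 0.41. S1-C8 has made 38% of its change in bond order, and C8-Cl7 has made 58% of its change in bond order. The two forming and breaking bonds have made 48% of their change in bond order on average, and the calculation adds a synchronicity of 0.79 at the transition state.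

The blind forecast that the transition state would be central holds: the transition state is central.

Charges are worth pairing atom by atom. Sulfur has a charge of 0.04 e on S1 at the reactant end of the path and a charge of 0.24 e on S1 at the transition state. The chlorine atom has a charge of -0.19 e on Cl7 at the reactant end of the path and a charge of -0.68 e on Cl7 at the transition state. Counted by whole partners, partner A has given up 0.29 e of charge at the transition state, and partner B has taken up 0.29 e of charge at the transition state.

The orbitals of the separate partners belong here too: the gap from the HOMO of partner B to the LUMO of partner A at B3LYP-D3(BJ)/ma-def2-SVP (with p functions on hydrogen), 6.9 eV, is larger than the gap from the HOMO of partner A to the LUMO of partner B at B3LYP-D3(BJ)/ma-def2-SVP (with p functions on hydrogen), 6.1 eV.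

Then the energies. Energies are given in electronic energy at ωB97M-V/def2-TZVP//B3LYP-D3(BJ)/ma-def2-SVP (with p functions on hydrogen) in a conductor-like polarizable continuum model of acetonitrile, unless something else is named, and a barrier is counted from the complex of the two partners; the geometries were optimised in that medium too.

Splitting the saddle point into its two partners comes next: the electronic distortion energy of partner A at B3LYP-D3(BJ)/ma-def2-SVP (with p functions on hydrogen) in a conductor-like polarizable continuum model of acetonitrile, 0.5 kcal/mol, is smaller than that of partner B, 27.0 kcal/mol. Set against that distortion is an electronic interaction energy of -14.3 kcal/mol between the two distorted partners at the transition state at B3LYP-D3(BJ)/ma-def2-SVP (with p functions on hydrogen) in a conductor-like polarizable continuum model of acetonitrile.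

The effect of the medium is one more entry for these notes. Going from the gas phase to a conductor-like polarizable continuum model of acetonitrile at B3LYP-D3(BJ)/ma-def2-SVP (with p functions on hydrogen), both on the geometries optimised in a conductor-like polarizable continuum model of acetonitrile, in electronic energy, lowers the barrier, counted from the separated molecules, by 7.2 kcal/mol.

Between the two ends of the path the calculation has a -2.6 kcal/mol reaction energy in electronic energy between the minima at the two ends of the path at ωB97M-V/def2-TZVP//B3LYP-D3(BJ)/ma-def2-SVP (with p functions on hydrogen) in a conductor-like polarizable continuum model of acetonitrile.

For the climb itself, keeping the structures of the saddle point and of the minima on both sides as B3LYP-D3(BJ)/ma-def2-SVP (with p functions on hydrogen) gave them, the barrier in electronic energy above the complex of the two partners in a conductor-like polarizable continuum model of acetonitrile is 17.9 kcal/mol at B3LYP-D3(BJ)/ma-def2-SVP (with p functions on hydrogen), 20.0 kcal/mol at B3LYP-D3(BJ)/def2-TZVP, 26.3 kcal/mol at M06-2X/def2-TZVP, 23.7 kcal/mol at PBE0-D3(BJ)/def2-TZVP and 26.1 kcal/mol at ωB97M-V/def2-TZVP.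

The blind forecast of 26.0 kcal/mol for the barrier in electronic energy above the complex of the two partners at ωB97M-V/def2-TZVP//B3LYP-D3(BJ)/ma-def2-SVP (with p functions on hydrogen) in a conductor-like polarizable continuum model of acetonitrile came out 0.1 kcal/mol too low, which counts as a hit.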